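Notes to self on a four-centre fragmentation. What the forecaster could see: the drawn structures, the list of bonds that change, the level and the medium. What it could not see: any number from the calculation.

The structures, read plainly. The reactant is `[H]/N=[CH:5]\[CH:4]=[C:3](\C)[CH:6]=O`, an open chain in which C5 is bonded to C4, C4 to C3, and C3 to C6. C5 is the imine carbon, C6 is the aldehyde carbon, and C3 also bears a methyl group. The products are `C[C:3]#[CH:4]` and `[H]/N=[CH:5]\[CH:6]=O`. Between the two pictures C6-C5 forms, C3-C6 breaks and C4-C5 breaks. C3 and C4 stay bonded, drawn double in the reactant and triple in the product. The four reacting carbons make a four-membered ring at the saddle point.

Now the forecaster's reasoning. It reasoned that a four-membered arrangement would force bond making and bond breaking to go with poor orbital overlap. It thought that the delocalisation over imine, alkene and carbonyl would largely be thrown away at the saddle point. It argued that C5 and C6 each carry an electron-withdrawing heteroatom, so that neither should be a good nucleophile toward the other. The methyl group was expected to help very little. On the barrier, the forecaster concluded that the cost should be of the kind seen in forbidden four-centre cycloreversions. On position, the forecaster assumed a product-like saddle point, with the new bond expected to be close to made and both breaking bonds expected to be stretched. On the two breaking bonds, the forecaster guessed that C4-C5 would be the longer one, since it thought this cleavage loses the imine conjugation most directly.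

Next, the geometry. The calculation gives 1.74 Å for C6-C5 and 1.65 Å for C3-C6 and 2.08 Å for C4-C5 at the transition state. For the two breaking bonds side by side, C4-C5 at the transition state, 2.08 Å, is longer than C3-C6, 1.65 Å.

To say how much of each bond is left I need a definition: the bond orders are of Wiberg's kind, in the IAO basis and the charges are IAO charges, at B3LYP-D3(BJ)/def2-SVP on the data set's geometries. The calculation gives a C6-C5 bond order of 0.65 at the transition state, a C3-C6 bond order of 0.69 and a C4-C5 bond order of 0.30. The bond between the two inner carbons shows a C3-C4 bond order of 2.08. As shares of the change between reactant and product: C6-C5 has made 65% of its change in bond order, C3-C6 has made 32% of its change in bond order, and C4-C5 has made 71% of its change in bond order. As an average, the three forming and breaking bonds have made 56% of their change in bond order on average. How evenly the changes are spread is captured by a synchronicity of 0.79 at the transition state. Comparing C3-C6 with the other breaking bond: at the transition state, C3-C6 is less advanced than C4-C5.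

Now the energies, and the convention comes with them: energies are given in electronic energy at B3LYP-D3/TZVP in the gas phase, unless something else is named, and a barrier is counted from the reactant as the data set optimised it on its own. The energies are the RGD1 data set's own, at B3LYP-D3/TZVP; the set assigned the saddle point to this reaction with a trained classifier and reports no path followed from it at a DFT level; bond orders and charges are ours, at B3LYP-D3(BJ)/def2-SVP on the data set's geometries. For the forward direction the calculation gives a barrier of 101.6 kcal/mol in electronic energy at B3LYP-D3/TZVP in the gas phase (above the reactant as the data set optimised it on its own). For the two sides against each other it gives a reaction energy of 43.1 kcal/mol in electronic energy at B3LYP-D3/TZVP in the gas phase (between the molecules of the two sides, each as the data set optimised it on its own). For the back reaction it gives a reverse barrier of 58.5 kcal/mol in electronic energy at B3LYP-D3/TZVP in the gas phase (above the separate products, each as the data set optimised it on its own).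

Verdicts, item by item, for my own calibration on this case. On the height: the blind forecast of 88.0 kcal/mol for the barrier in electronic energy at B3LYP-D3/TZVP in the gas phase (above the reactant as the data set optimised it on its own) came out 13.6 kcal/mol too low. On where the saddle point sits: the blind forecast that the transition state would be late does not hold: this is a central transition state. On the bond to the aldehyde carbon: the blind forecast of 2.05 Å for C3-C6 at the transition state came out 0.40 Å too long. On the bond to the imine carbon: the forecast of 2.15 Å for C4-C5 came out 0.07 Å too long, which counts as a hit.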